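Look at the drawing before anything else: `CS/[CH:1]=[CH:8]/[CH:3]=[CH2:5].FC(F)[CH:4]=[O:9]>>CS[C@H:1]1[CH:8]=[CH:3][CH2:5][C@H:4](C(F)F)[O:9]1`. A methylthio group stands on C1, at one end of the diene. The other end, C5, is a bare methylene end. In the aldehyde, C4 carries the difluoromethyl group and is double-bonded to O9. Which bonds do you see change? Two bonds form, C5-C4 and C1-O9. C3-C8 rises to a double bond, while C5-C3, C8-C1 and C4-O9 each drop to a single bond. The product is a ring of six atoms. The step drawn here, read from left to right, is a hetero-Diels-Alder reaction of a diene with a heterodienophile. The transition state in the calculation is the exo one, and its reacting atoms form a ring of six atoms.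

That leaves you two questions. How high is the barrier of this step? And from where do you count it? One convention comes first: unless the sentence names something else, read every energy as electronic energy at ωB97M-V/def2-TZVP on geometries from B3LYP-D3(BJ)/def2-SVP in the gas phase and every barrier as measured from the separated molecules.

How high, then? The calculation finds a barrier of 13.5 kcal/mol above the separated molecules, in electronic energy at ωB97M-V/def2-TZVP//B3LYP-D3(BJ)/def2-SVP in the gas phase.

Now the second question. At the reactant end of the path the two partners lie as a complex, a minimum of its own. The same saddle point also carries a barrier of 14.5 kcal/mol above the complex of the two partners, in electronic energy at ωB97M-V/def2-TZVP//B3LYP-D3(BJ)/def2-SVP in the gas phase. How far apart do the two zeros lie? Counted from the complex of the two partners the barrier in electronic energy at B3LYP-D3(BJ)/def2-SVP in the gas phase is 5.0 kcal/mol higher than counted from the separated molecules. Keep basis-set superposition in mind: with a double-zeta basis, partners that sit close use each other's basis functions, so the complex and the saddle point both come out a few kcal/mol too low relative to the separated molecules.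

Next, keep the geometries and change the level of theory. What does each level give? Keeping the structures of the saddle point and of the minima on both sides as B3LYP-D3(BJ)/def2-SVP gave them, the barrier in electronic energy above the separated molecules in the gas phase is 6.7 kcal/mol at B3LYP-D3(BJ)/def2-SVP, 9.0 kcal/mol at M06-2X/6-31G(d), 8.9 kcal/mol at PBE0-D3(BJ)/def2-TZVP, 10.6 kcal/mol at ωB97X-D/def2-SVP and 13.5 kcal/mol at ωB97M-V/def2-TZVP.

Take each shift against the level of the geometry in turn. Going from B3LYP-D3(BJ)/def2-SVP to M06-2X/6-31G(d)//B3LYP-D3(BJ)/def2-SVP, in electronic energy in the gas phase, raises the barrier, counted from the separated molecules, by 2.3 kcal/mol. Next, going from B3LYP-D3(BJ)/def2-SVP to PBE0-D3(BJ)/def2-TZVP//B3LYP-D3(BJ)/def2-SVP, in electronic energy in the gas phase, raises the barrier, counted from the separated molecules, by 2.2 kcal/mol. Then, going from B3LYP-D3(BJ)/def2-SVP to ωB97X-D/def2-SVP//B3LYP-D3(BJ)/def2-SVP, in electronic energy in the gas phase, raises the barrier, counted from the separated molecules, by 3.9 kcal/mol.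

What does a continuum medium do to the barrier? Start with one model of the first solvent: the barrier, counted from the separated molecules, moves by 0.6 kcal/mol on the way from the gas phase into a conductor-like polarizable continuum model of toluene, at B3LYP-D3(BJ)/def2-SVP, in electronic energy: the two values count as about the same. With the second model, the barrier, counted from the separated molecules, moves by 0.5 kcal/mol on the way from the gas phase into the SMD (solvation model based on density) continuum model of toluene, at B3LYP-D3(BJ)/def2-SVP, in electronic energy: the two values count as about the same. Now change the solvent: the barrier, counted from the separated molecules, moves by 1.0 kcal/mol on the way from the gas phase into the SMD (solvation model based on density) continuum model of acetonitrile, at B3LYP-D3(BJ)/def2-SVP, in electronic energy: the two values count as about the same.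

And where does the step lead? The step has a reaction energy of -30.6 kcal/mol between the minima at the two ends of the path, in electronic energy at ωB97M-V/def2-TZVP//B3LYP-D3(BJ)/def2-SVP in the gas phase. The path also shows a reaction energy of -26.2 kcal/mol between the minima at the two ends of the path, in electronic energy at B3LYP-D3(BJ)/def2-SVP in the gas phase.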